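`C[C@@H:9]1[CH:2]=[C:8](Cl)[CH2:4][C:5](=O)[O:6]1`

Start with what the drawing shows. In the six-membered ring, C9 carries a methyl group and is bonded to the ring oxygen O6; C8 carries the chlorine and is bonded to the alkene carbon C2 and to the methylene carbon C4; C5 is the carbonyl carbon, bonded to C4 and O6. The step as drawn is `C[C@@H:9]1[CH:2]=[C:8](Cl)[CH2:4][C:5](=O)[O:6]1>>C/[CH:9]=[CH:2]/[C:8](Cl)=[CH2:4].O=[C:5]=[O:6]`.

The step drawn here, read from left to right, is a retro-hetero-Diels-Alder loss of carbon dioxide from a 3,6-dihydro-2-pyranone to a diene.

Read from left to right, two bonds break, C4-C5 and C9-O6. C4-C8, C2-C9 and O6-C5 each rise to a double bond, and C8-C2 drops to a single bond.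

A sceptic stops here and asks what has to be known. How high is the saddle point that connects these structures? Which energy is meant by that height, and from which point on the reactant side is it taken? Can one saddle point carry several numbers, and how far apart do they lie?

Any number must come with its terms: the level is ωB97M-V/def2-TZVP//B3LYP-D3(BJ)/def2-SVP in the gas phase and the energies are given in electronic energy, unless something else is named; a barrier is counted from the reactant at its lowest located minimum. For the loss of carbon dioxide from this ring, the calculation gives a barrier in electronic energy above the reactant at its lowest located minimum at ωB97M-V/def2-TZVP//B3LYP-D3(BJ)/def2-SVP in the gas phase that comes to 40.4 kcal/mol.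

That figure treats the nuclei as motionless. What happens once zero-point motion is allowed for? The step then has a barrier in electronic energy with zero-point energy above the reactant at its lowest located minimum at ωB97M-V/def2-TZVP//B3LYP-D3(BJ)/def2-SVP in the gas phase that comes to 37.8 kcal/mol. And with thermal motion counted as well? Next comes a barrier in enthalpy above the reactant at its lowest located minimum at ωB97M-V/def2-TZVP//B3LYP-D3(BJ)/def2-SVP in the gas phase that comes to 38.0 kcal/mol.

What of the free energy? The calculation puts the step at a barrier in free energy (harmonic, 1 atm) above the reactant at its lowest located minimum at ωB97M-V/def2-TZVP//B3LYP-D3(BJ)/def2-SVP in the gas phase that comes to 38.1 kcal/mol. Are the low vibrational modes a weak point of that figure? A second treatment of them gives a barrier in free energy (low modes after Grimme, 1 atm) above the reactant at its lowest located minimum at ωB97M-V/def2-TZVP//B3LYP-D3(BJ)/def2-SVP in the gas phase that comes to 37.7 kcal/mol.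

One reference is still open. A standard state names what a free energy is tied to, and for a species dissolved in a solvent that is a concentration of unit molarity. Referred to that concentration, the step has a barrier in free energy (harmonic, 1 M) above the reactant at its lowest located minimum at ωB97M-V/def2-TZVP//B3LYP-D3(BJ)/def2-SVP in the gas phase that comes to 38.1 kcal/mol. Its companion for the second treatment of the modes is a barrier in free energy (low modes after Grimme, 1 M) above the reactant at its lowest located minimum at ωB97M-V/def2-TZVP//B3LYP-D3(BJ)/def2-SVP in the gas phase that comes to 37.7 kcal/mol.

Is the starting point safe as well? Every barrier so far starts at the lowest minimum of the reactant. The path itself begins at a minimum of its own. What does the count give from that end? The step has a barrier in electronic energy above the minimum at the reactant end of the path at ωB97M-V/def2-TZVP//B3LYP-D3(BJ)/def2-SVP in the gas phase that comes to 40.4 kcal/mol.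

Where does the step lead? It ends at the diene `C=C(Cl)/C=C/C` and `O=C=O`, with a reaction energy in electronic energy between the minima at the two ends of the path at B3LYP-D3(BJ)/def2-SVP in the gas phase that comes to 0.3 kcal/mol. Beside it stands a reaction energy in electronic energy between the minima at the two ends of the path at ωB97M-V/def2-TZVP//B3LYP-D3(BJ)/def2-SVP in the gas phase that comes to 1.1 kcal/mol.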